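The bonds to be made and broken carry their atom labels in the reaction as drawn, `CC(=O)[CH:4]=[N+:5]=[N-:2].C[C:1](C)=[S:8]>>CC(=O)[C@@H:4]1[N:5]=[N:2][C:1](C)(C)[S:8]1`. The step drawn here, read from left to right, is a 1,3-dipolar cycloaddition of a diazo compound to a thiocarbonyl group. The diazo compound holds the chain C4, N5, N2: C4 is doubly bonded to N5 and N5 to N2, with a formal positive charge on N5 and a formal negative charge on N2. C4 also bears one hydrogen and an acetyl group. In the thiocarbonyl compound, C1 is doubly bonded to S8 and carries two methyl groups. The bond C4-S8 forms between the carbon of the diazo chain and the sulfur, and the bond N2-C1 forms between the terminal nitrogen and the thiocarbonyl carbon. C4-N5 drops to a single bond, and S8-C1 drops to a single bond. The product is a neutral five-membered ring of C4, N5, N2, C1 and S8, and its C4 is a stereocentre drawn with one configuration. At the saddle point the reacting atoms form a ring of five atoms, and the carbonyl group on C4 is s-cis: its oxygen lies on the same side of its bond to C4 as the double bond C4-N5. Every structure stays as optimised in the gas phase; a solvent model changes the energy alone; a barrier is counted from the separated molecules; every barrier here is an electronic energy at B3LYP-D3(BJ)/def2-SVP. In the gas phase this step's barrier is 6.0 kcal/mol; in a conductor-like polarizable continuum model of toluene it is 7.3 kcal/mol; the shift with the change of medium is +1.3 kcal/mol. Taking the 46 counted steps of the class together, the shift of the barrier has +0.9 kcal/mol as its median and +0.4 kcal/mol to +1.4 kcal/mol as the span of eight in ten; this step belongs to those counted and lies within that span. As for a further step of this class, the class's rule gives that step's barrier in the conductor-like model of toluene as the one in the gas phase plus 0.9 kcal/mol; the margin on that is 0.5 kcal/mol (so far does the span reach from its median); the margin is as wide as the shift scatters in the class and says nothing of a model's accuracy; the margin of this class is larger than half of its median shift (0.5 kcal/mol against 0.9 kcal/mol): in eight of ten counted steps the barrier shifts the same way, by +0.4 kcal/mol at one end and +1.4 kcal/mol at the other. For the step at hand, 6.0 kcal/mol plus 0.9 kcal/mol gives 6.9 kcal/mol; in the conductor-like model of toluene the calculation finds 7.3 kcal/mol, a distance of 0.4 kcal/mol, inside the margin; without the 0.9 kcal/mol of the rule the gap is 1.3 kcal/mol.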